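Look with me at the drawing first: `C[C:3]#[N+:6][S-:2].CC[CH:8]=[C:4](C)C>>CC[C@@H:8]1[S:2][N:6]=[C:3](C)[C:4]1(C)C`. What sits on the reacting atoms? C3 carries a methyl group and is triple-bonded to N6, and N6 carries S2, which bears the negative formal charge. On the other molecule, C4 carries two methyl groups, while C8 carries an ethyl group and one hydrogen. Partner A is `C[C:3]#[N+:6][S-:2]`, which bears S2, C3 and N6, and partner B is `CC[CH:8]=[C:4](C)C`, which bears C4 and C8. As drawn, from left to right, this step is a 1,3-dipolar cycloaddition of a nitrile sulfide to an alkene.

Which bonds have to form? Two new bonds form, C3-C4 and S2-C8. In the product C3-N6 is drawn double and C4-C8 is drawn single. The drawn product holds a five-membered ring.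

What would you guess from the drawing alone? The forecaster reasoned that the occupied pi orbital of partner B should feed the empty orbital of partner A, and it thought that empty orbital to sit mainly on C3. The forecaster concluded that C3-C4 would be further along than S2-C8 at the transition state. The forecaster pictured the sulfur end as softer and more diffuse, and it expected S2-C8 to make a smaller advance toward its final length. The forecaster reasoned that a reactive dipole and a good donor should ease the barrier, and it expected the two methyl groups on C4 to add to the cost.

Now go to the transition state. The optimised structure has lengths of 2.26 Å for C3-C4 and 2.77 Å for S2-C8 at the transition state. The forecast of 2.25 Å for C3-C4 came out 0.01 Å too short, which counts as a hit. On the sulfur side, the forecast of 2.55 Å for S2-C8 came out 0.22 Å too short.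

By bond order is meant the Wiberg bond order in the IAO basis, by charge the IAO charge, at B3LYP-D3(BJ)/def2-SVP. How far has each new bond come? C3-C4 has covered 29% of the way to its product bond order at the transition state, and S2-C8 has covered 26% of the way to its product bond order. The blind forecast that C3-C4 would be further along than S2-C8 at the transition state stays open: the calculation does not settle it. Meanwhile the structure has C3-N6 with a bond order of 2.18 at the transition state and C4-C8 with a bond order of 1.56. Where between reactant and product does this point lie? The transition state is early, and the path has a single stage.

Now for the energy. Unless something else is named, an energy here is an electronic energy at ωB97M-V/def2-TZVP on geometries from B3LYP-D3(BJ)/def2-SVP in the gas phase, and a barrier is counted from the separated molecules. What does it cost to bend each partner into shape? The 16.3 kcal/mol of electronic energy to distort partner A, the 9.5 kcal/mol of electronic energy to distort partner B and the electronic interaction energy of -17.9 kcal/mol between them add up to the barrier of 7.9 kcal/mol in electronic energy above the separated molecules at B3LYP-D3(BJ)/def2-SVP in the gas phase.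

How high is the barrier, then? The climb comes out as a 13.0 kcal/mol barrier in electronic energy above the separated molecules at ωB97M-V/def2-TZVP//B3LYP-D3(BJ)/def2-SVP in the gas phase. The blind forecast of 13.0 kcal/mol for the barrier in electronic energy above the separated molecules at ωB97M-V/def2-TZVP//B3LYP-D3(BJ)/def2-SVP in the gas phase came out exactly right, which counts as a hit.

And where does the step end? It ends at a reaction energy of -49.9 kcal/mol in electronic energy between the separate, relaxed molecules of the two sides at ωB97M-V/def2-TZVP//B3LYP-D3(BJ)/def2-SVP in the gas phase.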